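`C=C/[CH:5]=[N+:9](/C)[CH2-:1].C/[CH:2]=[CH:4]\CC#N`

One group differs between the two dipoles: C5 carries a vinyl group in `C=C/C=[N+](\[CH2-])C` and an acetyl group in `[CH2-]/[N+](C)=C\C(C)=O`. The alkene partner is the same in both, `C/C=C\CC#N`. The vinyl reaction as drawn is `C=C/[CH:5]=[N+:9](/C)[CH2-:1].C/[CH:2]=[CH:4]\CC#N>>C=C[C@@H:5]1[N:9](C)[CH2:1][C@@H:4](CC#N)[C@H:2]1C`. C5-C2 forms and C1-C4 forms, and a five-membered ring closes through N9. The same two bonds form in the acetyl reaction. The varied group stands on C5 itself, an atom that gains a bond.

What has to be known? How high is the barrier in each member, and what happens at each transition state? Any energy needs its terms stated: here the level is ωB97M-V/def2-TZVP//B3LYP-D3(BJ)/def2-SVP in the gas phase, energies are told in electronic energy and a barrier is measured from the separated molecules, save where something else is named. How high, then? In the calculation, going from the acetyl member to the vinyl member lowers the barrier in electronic energy above the separated molecules at ωB97M-V/def2-TZVP//B3LYP-D3(BJ)/def2-SVP in the gas phase by 4.3 kcal/mol, from 5.8 kcal/mol to 1.5 kcal/mol. Does that gap hang on the method used for the energy? The barrier in electronic energy above the separated molecules at B3LYP-D3(BJ)/def2-SVP in the gas phase for the acetyl member, 1.1 kcal/mol, is higher than that for the vinyl member, -1.6 kcal/mol.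

Charges and bond orders need their terms too: charges are IAO charges and bond orders are Wiberg bond orders in the IAO basis, at B3LYP-D3(BJ)/def2-SVP. In the vinyl member the reacting atoms form a ring of five atoms, and the transition state is endo; the acetyl member's transition state is endo and s-cis. Where on the path does each member stand there? The transition state is early in both members.

The bond to ask about is C5-C2, at the varied atom, then its partner C1-C4. Does one run ahead of the other in the vinyl member? At the transition state of the vinyl member, C1-C4 and C5-C2 are about equally far along. How evenly do the bonds change in each member? The synchronicity at the transition state of the acetyl member, 0.84, is smaller than that at the transition state of the vinyl member, 0.92. And the overall progress of the forming bonds, with the charge on C4? The two members are about the same in the mean share of their change in bond order that the two forming bonds have made and the charge on C4, all at the transition state. Where does each step end? The reaction energy in electronic energy between the separate, relaxed molecules of the two sides at ωB97M-V/def2-TZVP//B3LYP-D3(BJ)/def2-SVP in the gas phase for the vinyl member, -70.0 kcal/mol, is lower than that for the acetyl member, -57.0 kcal/mol.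

Charge remains to be asked about at the two carbon ends of the dipole. At the varied atom, the charge on C5 at the transition state of the acetyl member, -0.18 e, is more negative than that at the transition state of the vinyl member, -0.11 e. At the other end, the charge on C1 at the transition state of the vinyl member, -0.26 e, is more negative than that at the transition state of the acetyl member, -0.21 e.

Does the charge on C1 at the transition state go along with the barrier here?

In this pair the lower barrier in electronic energy above the separated molecules at ωB97M-V/def2-TZVP//B3LYP-D3(BJ)/def2-SVP in the gas phase goes with the more negative charge on C1 at the transition state.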